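`C[Si](C)(C)/[CH:7]=[CH:2]\C.C[C:1](=[O:9])[O:3][OH:10]>>C[Si](C)(C)[C@H:7]1[C@@H:2](C)[O:10]1.C[C:1]([OH:9])=[O:3]`

`CCC(=O)/[CH:7]=[CH:2]\C.C[C:1](=[O:9])[O:3][OH:10]>>CCC(=O)[C@@H:7]1[C@H:2](C)[O:10]1.C[C:1]([OH:9])=[O:3]`

Each of the two reactions drawn here, read from left to right, is an epoxidation of an alkene by a peracid (the Prilezhaev reaction).

The oxidant is the same in the trimethylsilyl member and the propanoyl member: peracetic acid, in which C1 carries a methyl group, a double bond to O9 and a single bond to O3, and O3 is joined to O10, which bears H10. The alkene also has a common core: a double bond C2-C7, with a methyl group and a hydrogen on C2 and a hydrogen on C7. The same bonds change in both reactions. C2-O10 and C7-O10 form, and O10-O3 breaks, while C2-C7 drops to a single bond. O10-H10 breaks and H10-O9 forms; C1-O9 drops to a single bond, and O3-C1 rises to a double bond. The one group that is changed stands on C7, an atom that gains a bond to O10. In the trimethylsilyl member, C7 is bonded to a silicon atom bearing three methyl groups; in the propanoyl member, C7 is bonded to the carbonyl carbon of a ketone, whose other substituent is an ethyl group. Each reaction gives acetic acid and an epoxide, a three-membered ring of C2, C7 and O10.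

The numbers compared are electronic energies in the gas phase; the zero of both barriers is the separated molecules; both levels use one set of geometries, optimised at B3LYP-D3(BJ)/def2-SVP; two barriers that lie 1.0 kcal/mol or less apart count as too close to call. At B3LYP-D3(BJ)/def2-SVP one finds a barrier of 8.6 kcal/mol for the trimethylsilyl member and of 13.3 kcal/mol for the propanoyl member; the trimethylsilyl member's is the lower by 4.7 kcal/mol. At B3LYP-D3(BJ)/def2-TZVP the barrier is 11.5 kcal/mol for the trimethylsilyl member and 14.8 kcal/mol for the propanoyl member; the gap is 3.3 kcal/mol, and the lower barrier is the trimethylsilyl member's. The change from B3LYP-D3(BJ)/def2-SVP to B3LYP-D3(BJ)/def2-TZVP moves the trimethylsilyl member's barrier by +2.9 kcal/mol and the propanoyl member's by +1.5 kcal/mol; taken as the propanoyl member's barrier less the trimethylsilyl member's, the gap is +4.7 kcal/mol at B3LYP-D3(BJ)/def2-SVP and +3.3 kcal/mol at B3LYP-D3(BJ)/def2-TZVP, a move of 1.4 kcal/mol. Across 551 counted pairs of 404 reactions in this class, the same change of level moves a barrier by 1.8 kcal/mol in the median and a pair's gap by 0.5 kcal/mol, sizes without sign; eight of ten gaps move by 1.0 kcal/mol or less; where the gap is called at B3LYP-D3(BJ)/def2-SVP, in 390 pairs, the order holds at B3LYP-D3(BJ)/def2-TZVP in 355, turns in none and is too close to call in 35; this pair is one of those counted. Turning to a further pair of the class, take the gap at B3LYP-D3(BJ)/def2-SVP as the estimate of the gap at B3LYP-D3(BJ)/def2-TZVP, usually to within 1.0 kcal/mol; a barrier by itself moves by 1.8 kcal/mol in the median, at least twice as far as a gap (0.5 kcal/mol); these numbers are on the change of level alone, not on how true either level is. This pair's gap moves by 1.4 kcal/mol, beyond the allowance of 1.0 kcal/mol; and the order stands: the lower barrier is the trimethylsilyl member's at B3LYP-D3(BJ)/def2-SVP and at B3LYP-D3(BJ)/def2-TZVP.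

How often such an estimate holds was counted on some computed cases of the class; for further cases it may hold less often.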